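Exam question: for the reaction `O=C[C:6]([CH:1]=[C:3]=[O:4])=[O:5].FC(F)(F)[CH:2]=[O:8]>>O=C[C:6]1=[CH:1][C:3](=[O:4])[O:8][C@H:2](C(F)(F)F)[O:5]1`, which bonds change, in what sequence, and how high is the barrier?

Answer. C3 is the central ketene carbon, double-bonded to O4 and to C1. C1 carries a hydrogen and is joined to C6, which bears the ketone oxygen O5 and a formyl group. In the partner, C2 is the aldehyde carbon; it carries O8, a hydrogen and the trifluoromethyl group. Two bonds form, O5-C2 and C3-O8. In the drawing, C6-C1 rises to a double bond. O5-C6, C1-C3 and C2-O8 each drop to a single bond. The drawn product holds a six-membered ring. The step drawn here, read from left to right, is a [4+2] cycloaddition of an alpha-oxoketene with a carbonyl compound to a 1,3-dioxin-4-one.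

The forecaster reasoned that the formyl group on C6 would make the ketene carbon C3 even more electrophilic. It reasoned that O8 would be the best nucleophilic site and would approach C3 first. The forecaster expected the trifluoromethyl group to make C2 very electrophilic, so that O5 would close onto C2 once charge had built up on O5. The forecaster expected C3-O8 to change before O5-C2, and it expected a path in two stages. The forecaster reasoned that the activation of the ketene and the fluorinated aldehyde should keep the barrier low. The forecaster pictured the first bond as partly formed and the second as barely begun at the saddle, and it concluded that the transition state would be central.

Now the path. Barriers are counted from the complex of the two partners; unless something else is named they are given in electronic energy, in the gas phase, at B3LYP-D3(BJ)/def2-SVP. Bond orders are Wiberg bond orders in the IAO basis.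

Where does the transition state lie? The transition state comes at 44% of the stretch of the path in which the bonds change. The atoms to look at there are O5, C2, C3 and O8: 44% into the stretch of the path in which the bonds change, the electronic energy at B3LYP-D3(BJ)/def2-SVP in the gas phase stands at 5.3 kcal/mol above the complex of the two partners; O5-C2 is 2.05 Å long (bond order 0.25), C3-O8 is 2.09 Å long (0.20).

How high is this saddle? The calculation gives an 8.9 kcal/mol barrier in electronic energy above the complex of the two partners at ωB97M-V/def2-TZVP//B3LYP-D3(BJ)/def2-SVP in the gas phase. Beside it stands a 5.3 kcal/mol barrier in electronic energy above the complex of the two partners at B3LYP-D3(BJ)/def2-SVP in the gas phase. The blind forecast of 11.0 kcal/mol for the barrier in electronic energy above the complex of the two partners at B3LYP-D3(BJ)/def2-SVP in the gas phase lies 5.7 kcal/mol over the calculated value.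

The blind forecast that the transition state would be central does not hold: judged by how far the bond changes have come at the transition state, 22% on average (under 40% early, over 60% late), the transition state is early; the per cent of the stretch says where it lies on the way, which is another measure.

Do O5-C2 and C3-O8 change one after the other? The blind forecast that C3-O8 would change before O5-C2 along the path does not hold: along the path O5-C2 and C3-O8 change together. O5-C2 reaches half of its change at 65% of the stretch of the path in which the bonds change, and C3-O8 reaches half of its change at 68% of that stretch. As for the shape of the path, the blind forecast that the path would run in two stages does not hold: the path runs in one stage.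

The same two bonds, O5-C2 and C3-O8, are the ones to look at next: 74% into the stretch of the path in which the bonds change, the electronic energy at B3LYP-D3(BJ)/def2-SVP in the gas phase stands at 1.8 kcal/mol below the complex of the two partners; O5-C2 is 1.72 Å long (bond order 0.61), C3-O8 is 1.73 Å long (0.56). At 74% of that stretch the path is not yet at its end: the energy there lies 22.7 kcal/mol above the minimum at the product end of the path. The step has a reaction energy in electronic energy between the minima at the two ends of the path at B3LYP-D3(BJ)/def2-SVP in the gas phase that comes to -24.5 kcal/mol.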